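The question is how high the barrier of the step `O=C1[C@](OC(=C1)[C@@]([NH+:9]1CCCC1)([O-:3])OCC(F)(F)F)(C)c1cc(CC)ccc1.[c:6]1(cccc[nH:8]1)=[O:1]>>[N:9]1([C@](C2O[C@@](C(C=2)=O)(C)c2cc(CC)ccc2)([OH:3])OCC(F)(F)F)CCCC1.c1c[n:8][c:6]([OH:1])cc1` is, and how long N8-H8 and H9-O1 are at the transition state.

The forecaster pictured the pyridone as a two-point shuttle on seeing the structures. In the reactants, N9 carries H9 and a formal positive charge, and O3 carries a formal negative charge. In the pyridone, H8 stands on N8 and O1 is double-bonded to C6. As drawn, O3-H8 and H9-O1 form, N9-H9 and N8-H8 break, and O1-C6 falls to a single bond. In the products, the former H8 stands on O3 and the former H9 on O1.

The forecaster reasoned that the separated charges would have nothing to stabilize them in the gas phase. Neutralizing them should release a great deal of energy, and that should hold the barrier down. The forecaster judged that the cyclic arrangement of the reactants should need little reorganization. The forecaster argued that the trifluoroethoxy group and the adjacent ammonium centre should weaken the basicity of O3 and that this should keep some barrier in place.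

For the bonds, the forecaster expected the transfer of H8 to run ahead of that of H9 because the alkoxide should be the strongest base present and N8-H8 should be fairly acidic. It reasoned that N8-H8 should be clearly stretched at the saddle point. The forecaster reasoned that growing anionic character in the ring should make O1 more basic. It expected H9 to stay mostly on N9 at the saddle point, with H9-O1 forming but unfinished.

As drawn, the step is a proton relay through 2-pyridone which converts a zwitterionic tetrahedral adduct into the neutral form.

The energies and structures rest on OrbMol v2 (a neural network potential).

Barriers count from the minimum on the reactant side, in gas-phase electronic energy; in that minimum the molecules lie together as a single complex.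

The calculation puts a 6.0 kcal/mol barrier on this relay. The blind guess of 3.0 kcal/mol for the barrier lay 3.0 kcal/mol too low. One arrangement and conformer of the partners was followed, and a lower one is not ruled out.

For the energy of the whole step, next comes a -1.0 kcal/mol reaction energy from one end of the path to the other, the products staying together as one complex. At this level, and from complex to complex, the step releases less energy than the forecaster expected.

Now the geometry. The proton on the pyridone has an N8-H8 length of 1.04 Å at the path's start and N8-H8 measuring 1.17 Å in the transition state. The forecast of 1.30 Å for N8-H8 came out 0.13 Å too long.

The receiving oxygen O3 shows O3-H8 measuring 1.34 Å in the transition state and O3-H8 measuring 1.00 Å at the path's product end. The ammonium proton has N9-H9 measuring 1.05 Å in the path's first minimum and N9-H9 measuring 1.40 Å in the transition state. N9-H9 at the saddle point, 1.40 Å, is longer than N8-H8, 1.17 Å.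

The bond orders are Wiberg's, computed with GFN2-xTB. Around H8 the computed structure shows a bond order of 0.57 for N8-H8 at the saddle and a bond order of 0.31 for O3-H8. Around H9 it has a bond order of 0.30 for N9-H9 and a bond order of 0.57 for H9-O1. The guesses that the transfer of H8 would run ahead and that H9 would stay mostly on N9 did not hold. The carbonyl bond of the pyridone comes in with a bond order of 1.27 for O1-C6.

Then O1 shows H9-O1 measuring 1.00 Å at the path's product end. H9-O1 in the transition state, 1.12 Å, is shorter than O3-H8, 1.34 Å. The blind guess of 1.40 Å for H9-O1 in the transition structure came out 0.28 Å too long. The potential aims to copy ωB97M-V/def2-TZVPD. The energy of the saddle point was lowered by three tenths of a kcal/mol, to agree with DFT on similar steps. The electronic energies hold no zero-point energy, and a hydrogen moves in this step.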